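The forecaster had the drawn reaction and the list of changing bonds before it: `C[NH:5]/[C:3](N)=[N:7]\[CH:4]=O>>C[NH:5][CH:4]=O.N[C:3]#[N:7]`. What the forecaster could not see was any energy, any bond length, any bond order or any charge from the calculation.

The drawn structures carry a good deal of information. On the left stands a single molecule in which C3 bears an amino group, the methylamino nitrogen N5 and a double bond to N7. N7 in turn bears the formyl carbon C4. On the right stand two molecules, `C[NH:5][CH:4]=O` and `[N:7]#[C:3]N`. In the first, N5 keeps its methyl group and now carries the formyl carbon. In the second, C3 keeps its amino group and is drawn with a triple bond to N7. Three bonds therefore make or lose their connection: N5-C4 forms, C4-N7 breaks and N5-C3 breaks, all in the same step. The reacting atoms N5, C3, N7 and C4 form a ring of four atoms at the transition state.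

The forecaster mistook the lone pair on N5 for the best donor in the molecule, although that pair is delocalised and the imine nitrogen N7 is more basic, and it reasoned that the carbonyl carbon C4 would be the electrophile. It reasoned that the amino group on C3 would push electron density into C3 as N5-C3 lengthened. The forecaster judged that a four-membered cyclic arrangement would suffer from awkward orbital alignment, and it expected that alignment to cost energy. The forecaster argued that donation from the nitrogen lone pairs would keep the barrier beneath the range of a purely forbidden process. C4-N7 was thought to stretch beyond a normal amide bond. N5-C3 was thought to lengthen moderately from its short conjugated start, since the forecaster assumed that the departing triple-bonded fragment would form completely only once the ring had opened. The forecaster concluded that the transition state would be central.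

Now the calculation. The level is ωB97M-V/def2-TZVP//B3LYP-D3(BJ)/def2-SVP in the gas phase and the energies are given in electronic energy, unless something else is named; a barrier is counted from the minimum at the reactant end of the path. For the overall change the calculation gives a reaction energy in electronic energy between the minima at the two ends of the path at ωB97M-V/def2-TZVP//B3LYP-D3(BJ)/def2-SVP in the gas phase that comes to 13.0 kcal/mol. The step itself carries a barrier of 71.9 kcal/mol in electronic energy above the minimum at the reactant end of the path at ωB97M-V/def2-TZVP//B3LYP-D3(BJ)/def2-SVP in the gas phase. The blind forecast of 38.0 kcal/mol for the barrier in electronic energy above the minimum at the reactant end of the path at ωB97M-V/def2-TZVP//B3LYP-D3(BJ)/def2-SVP in the gas phase lies 33.9 kcal/mol under the calculated value.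

The geometry comes next, beginning with the bond that ties the formyl carbon to N7. The optimised structures have C4-N7 measuring 1.36 Å at the reactant end of the path and C4-N7 measuring 2.13 Å at the transition state. The forecast of 1.60 Å for C4-N7 is 0.53 Å shorter than the calculated value. On the opposite side of the ring, the path has N5-C3 measuring 1.35 Å at the reactant end of the path and N5-C3 measuring 1.68 Å at the transition state. The forecast of 1.55 Å for N5-C3 is 0.13 Å shorter than the calculated value and counts as a hit. The new bond between the formyl carbon and the methylamino nitrogen appears with N5-C4 measuring 1.55 Å, set against N5-C4 measuring 1.34 Å at the product end of the path. Within the ring, C4-N7 at the transition state, 2.13 Å, is longer than N5-C4, 1.55 Å, and C4-N7 at the transition state, 2.13 Å, is longer than N5-C3, 1.68 Å.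

The electronic structure of the ring can be read in the same way. Charges are IAO charges and bond orders are Wiberg bond orders in the IAO basis, at B3LYP-D3(BJ)/def2-SVP. The saddle point shows a bond order of 0.80 for N5-C4 at the transition state, a bond order of 0.28 for C4-N7 and a bond order of 0.59 for N5-C3. The link between the central carbon and the former imine nitrogen has a bond order of 2.18 for C3-N7. Among the charges, the central carbon appears as C3 with a charge of 0.39 e at the reactant end of the path and as C3 with a charge of 0.25 e at the transition state. The methylamino nitrogen appears as N5 with a charge of -0.32 e at the reactant end of the path and as N5 with a charge of -0.23 e at the transition state.

How far has each bond come on its way from one end of the path to the other? C4-N7 stands at 78% of its change in bond order. N5-C4 stands at 60% of its change in bond order. N5-C3 stands at 54% of its change in bond order. At the transition state, N5-C4 is less advanced than C4-N7, and C4-N7 is further along than N5-C3 at the transition state. The three forming and breaking bonds have made 64% of their change in bond order on average at the transition state, with a synchronicity of 0.89 at the transition state. The blind forecast that the transition state would be central does not hold: this is a late transition state.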